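How high is the barrier of this step, and how far does that number differ from one level of theory to another?

Let us take the bonds that have to be made and broken in `C/[N:8]=[CH:9]/[CH:7]=[C:1](/c1ccc(C#N)cc1)[CH3:2]>>C[NH:8]/[CH:9]=[CH:7]\[C:1](c1ccc(C#N)cc1)=[CH2:2]`: H2-N8 forms and H2-C2 breaks. As drawn, from left to right, this step is a [1,5] sigmatropic shift of hydrogen from a methyl group, cis to the imine carbon and facing the lone pair of nitrogen, to the nitrogen of a 1-azadiene, giving a dienamine.

Now read the two sides of the arrow. The hydrogen H2 starts on C2, the methyl carbon attached to C1, and ends on N8, which carries a methyl group of its own. C1 also bears the ring with the cyano group. Along the chain, C2-C1 rises to a double bond and C7-C9 rises to a double bond, while C1-C7 drops to a single bond and C9-N8 drops to a single bond.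

The path from one side to the other passes a saddle point. The calculation located it, and the minima on both sides, by optimisation at B3LYP-D3(BJ)/def2-SVP; every other level in this answer is a single point on those geometries. The barrier of this step is a barrier at some level, and two questions stand open. What does each of the other levels do to the barrier? And what value does each level give? As our convention, the level is B3LYP-D3(BJ)/def2-SVP in the gas phase, the energies are given in electronic energy and a barrier is counted from the reactant at its lowest located minimum, unless something else is named.

Let us take the levels in turn. Keeping the basis set, going from B3LYP-D3(BJ)/def2-SVP to B3LYP/def2-SVP//B3LYP-D3(BJ)/def2-SVP, in electronic energy in the gas phase, moves the barrier, counted from the reactant at its lowest located minimum, by 0.9 kcal/mol: the two values count as about the same. For a change of basis set, going from B3LYP-D3(BJ)/def2-SVP to B3LYP-D3(BJ)/6-31G(d)//B3LYP-D3(BJ)/def2-SVP, in electronic energy in the gas phase, raises the barrier, counted from the reactant at its lowest located minimum, by 3.9 kcal/mol. For a change of functional, going from B3LYP-D3(BJ)/def2-SVP to PBE0-D3(BJ)/def2-SVP//B3LYP-D3(BJ)/def2-SVP, in electronic energy in the gas phase, lowers the barrier, counted from the reactant at its lowest located minimum, by 1.9 kcal/mol.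

Now the barriers themselves, in the same order of levels. On the geometries optimised at B3LYP-D3(BJ)/def2-SVP, the saddle point's and those of the minima on both sides, the barrier in electronic energy above the reactant at its lowest located minimum in the gas phase comes to 25.2 kcal/mol at B3LYP-D3(BJ)/def2-SVP, 26.1 kcal/mol at B3LYP/def2-SVP, 29.1 kcal/mol at B3LYP-D3(BJ)/6-31G(d) and 23.3 kcal/mol at PBE0-D3(BJ)/def2-SVP.

The other end of the path has a question of its own: what separates the two minima at each level? Here the calculation arrives at a reaction energy of 2.8 kcal/mol between the reactant and the product, each at its lowest located minimum, in electronic energy at B3LYP-D3(BJ)/def2-SVP in the gas phase. Keeping the basis set, the step has a reaction energy of 4.8 kcal/mol between the reactant and the product, each at its lowest located minimum, in electronic energy at B3LYP/def2-SVP//B3LYP-D3(BJ)/def2-SVP in the gas phase. Changing the basis set brings a reaction energy of 7.1 kcal/mol between the reactant and the product, each at its lowest located minimum, in electronic energy at B3LYP-D3(BJ)/6-31G(d)//B3LYP-D3(BJ)/def2-SVP in the gas phase. Changing the functional brings a reaction energy of 2.1 kcal/mol between the reactant and the product, each at its lowest located minimum, in electronic energy at PBE0-D3(BJ)/def2-SVP//B3LYP-D3(BJ)/def2-SVP in the gas phase.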